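`Br/[CH:5]=[CH:3]/[CH:7]=[CH2:2].CN(C)C(=O)[CH:1]=[CH2:9]`

You asked: when the group on C1 of the alkene changes across this ring closure, what else changes along with the barrier?

Start with the one position that varies, the group on C1 of the alkene partner. Five groups are tried there: dimethylcarbamoyl, methylcarbamoyl, formyl, carbamoyl and methoxycarbonyl. As drawn, the five alkenes are `C=CC(=O)N(C)C`, `C=CC(=O)NC`, `C=CC=O`, `C=CC(N)=O` and `C=CC(=O)OC`. The other partner stays the same throughout: the diene `C=C/C=C/Br`.

Let us put labels on it, as in `Br/[CH:5]=[CH:3]/[CH:7]=[CH2:2]`. Bromine sits on C5, and C5 is double-bonded to C3. C3 is joined by a single bond to C7, and C7 is double-bonded to the methylene end C2. On the alkene, written `CN(C)C(=O)[CH:1]=[CH2:9]` for the dimethylcarbamoyl case, C1 carries the varied group and is double-bonded to the methylene end C9.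

What do all five share? Take one member as a sample: `Br/[CH:5]=[CH:3]/[CH:7]=[CH2:2].CN(C)C(=O)[CH:1]=[CH2:9]>>CN(C)C(=O)[C@@H:1]1[C@@H:5](Br)[CH:3]=[CH:7][CH2:2][CH2:9]1`. Two new bonds form, C2-C9 and C5-C1, and nothing breaks outright. In the same step C3-C5 drops to a single bond, C2-C7 drops to a single bond and C9-C1 drops to a single bond, while C7-C3 rises to a double bond. The product is a six-membered ring of C1, C5, C3, C7, C2 and C9, with its one double bond between C3 and C7. Bromine stays on C5 and the varied group stays on C1, and these two carbons are neighbours in the ring. At the transition state of each member, the reacting atoms form a ring of six atoms.

Now, where does the change sit relative to those atoms? Each group is joined to C1 through a carbonyl carbon, and that carbon stands one bond outside the reacting ring. The atoms that differ from member to member stand on that carbonyl carbon, two bonds from C1. Read this way, the drawn structures fall into three groups. In dimethylcarbamoyl, methylcarbamoyl and carbamoyl the carbonyl carbon carries nitrogen, and that nitrogen bears two methyl groups, one, or none. In methoxycarbonyl it carries an oxygen that bears a methyl group. In formyl it carries a hydrogen.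

That leaves two questions open. How high is the barrier for each group? And which other quantity changes from member to member along with it?

For the barriers we need a common footing: barriers are counted from the separated molecules; unless something else is named they are given in electronic energy, in the gas phase, at ωB97M-V/def2-TZVP//B3LYP-D3(BJ)/def2-SVP. Each member's transition state is the exo one; the endo paths are not compared here. The calculation sorts the five members, in rising order of the barrier in electronic energy above the separated molecules at ωB97M-V/def2-TZVP//B3LYP-D3(BJ)/def2-SVP in the gas phase: the dimethylcarbamoyl member, 14.2 kcal/mol; the methylcarbamoyl member, 15.3 kcal/mol, and the carbamoyl member, 15.5 kcal/mol, about the same; the methoxycarbonyl member, 16.7 kcal/mol, and the formyl member, 17.2 kcal/mol, about the same. The whole spread comes to a range of 3.0 kcal/mol between the lowest and the highest value of the barrier in electronic energy above the separated molecules at ωB97M-V/def2-TZVP//B3LYP-D3(BJ)/def2-SVP in the gas phase in the series.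

Now take the other quantities one at a time, beginning with the two distances at the saddle point. One is the gap between the methylene ends, C2-C9. The other is the gap between the carbons that carry bromine and the varied group, C5-C1. Which gap is the shorter one in each member? The groups with nitrogen on the carbonyl carbon come first: C2-C9 at the transition state of the dimethylcarbamoyl member, 2.07 Å, is shorter than C5-C1, 2.45 Å; C2-C9 at the transition state of the methylcarbamoyl member, 2.09 Å, is shorter than C5-C1, 2.45 Å; C2-C9 at the transition state of the carbamoyl member, 2.09 Å, is shorter than C5-C1, 2.45 Å. Then come the groups with oxygen and with hydrogen on that carbon: C5-C1 at the transition state of the methoxycarbonyl member, 2.48 Å, is longer than C2-C9, 2.07 Å, and C2-C9 at the transition state of the formyl member, 2.04 Å, is shorter than C5-C1, 2.57 Å.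

Distances are one measure, and bond orders give a second: the bond orders are of Wiberg's kind, in the IAO basis, at B3LYP-D3(BJ)/def2-SVP. Which of the two new bonds has come further at the saddle point? C2-C9 is further along than C5-C1 at the transition state of the dimethylcarbamoyl member. As for the bond orders there, C2-C9 has made 45% of its change in bond order at the transition state of the dimethylcarbamoyl member, and C5-C1 has made 27% of its change in bond order. Turn to the other two groups with nitrogen on the carbonyl carbon. C2-C9 has made 43% of its change in bond order at the transition state of the methylcarbamoyl member, and C5-C1 has made 27% of its change in bond order. C2-C9 has made 43% of its change in bond order at the transition state of the carbamoyl member, and C5-C1 has made 27% of its change in bond order.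

The remaining two groups get the same question. At the transition state of the methoxycarbonyl member, C5-C1 is less advanced than C2-C9, and at the transition state of the formyl member, C5-C1 is less advanced than C2-C9. Here C2-C9 has made 45% of its change in bond order at the transition state of the methoxycarbonyl member, and C5-C1 has made 25% of its change in bond order. Likewise C2-C9 has made 46% of its change in bond order at the transition state of the formyl member, and C5-C1 has made 22% of its change in bond order.

Where on the path does the saddle point stand? The transition state is early in all five members.

How evenly do the two forming bonds change? The synchronicity puts that into one number for each member: in rising order of the synchronicity at the transition state: the formyl member, 0.64; the methoxycarbonyl member, 0.72, and the dimethylcarbamoyl member, 0.75, and the carbamoyl member, 0.76, and the methylcarbamoyl member, 0.77, about the same.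

One quantity remains, the energy of the whole change from the two separate molecules to the ring, such as `CN(C)C(=O)[C@H]1CCC=C[C@@H]1Br` for the sample member. The calculation arranges the five, in rising order of the reaction energy in electronic energy between the separate, relaxed molecules of the two sides at ωB97M-V/def2-TZVP//B3LYP-D3(BJ)/def2-SVP in the gas phase: the dimethylcarbamoyl member, -50.4 kcal/mol, and the methylcarbamoyl member, -49.8 kcal/mol, and the carbamoyl member, -49.6 kcal/mol, about the same; the methoxycarbonyl member, -48.5 kcal/mol; the formyl member, -47.1 kcal/mol.

Does the reaction energy go along with the barrier here?

Among the five members, in every pair that differs in both, the lower barrier in electronic energy above the separated molecules at ωB97M-V/def2-TZVP//B3LYP-D3(BJ)/def2-SVP in the gas phase goes with the lower reaction energy between the separate, relaxed molecules of the two sides; in two further pairs the barrier differs though the reaction energy does not.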